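`C[C:7](=O)[O:8]/[C:4](C)=[CH:6]\[C:9](c1ccco1)=[O:2]`

Own notes, for rereading later. Left of the arrow, an acetyl group sits on O8, O8 and a methyl group sit on C4, C6 carries one hydrogen, and C9 carries O2 and a furan ring: `C[C:7](=O)[O:8]/[C:4](C)=[CH:6]\[C:9](c1ccco1)=[O:2]>>C[C:7](=O)[O:2]/[C:9](c1ccco1)=[CH:6]\[C:4](C)=[O:8]`.

The step drawn here, read from left to right, is a 1,5-shift of an acyl group between the two oxygens of an enol ester of a 1,3-dicarbonyl compound.

Reactant first. C4 and C6 share the carbon-carbon double bond of the enol ester, and as drawn O8 and C9 stand on the same side of it. C7 is the carbonyl carbon of the acetyl group: it has its own doubly bonded oxygen and its own methyl group, and of the two labelled oxygens it is bonded to O8 alone. C9 is a ketone carbon, doubly bonded to O2 and singly bonded to C6. The furan is a five-membered ring of four carbons and one oxygen, attached through the carbon next to its oxygen, and it is the only ring in the molecule. So the chain O8, C4, C6, C9, O2 links the two oxygens through three carbons, and the acetyl group starts on one end of that chain.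

Now the changes. O2-C7 forms and O8-C7 breaks. C7 keeps its methyl group and its doubly bonded oxygen through the step. Within the chain, C4-O8 rises to a double bond, C9-C6 rises to a double bond, O2-C9 drops to a single bond and C6-C4 drops to a single bond. No bond of the furan ring is among the changes, and neither is any bond to a methyl group.

The product, `C[C:4](=[O:8])/[CH:6]=[C:9](\[O:2][C:7](C)=O)c1ccco1`, is a new enol ester: the acetyl group now sits on O2, C9 bears the furan ring and the new double bond to C6, and C4 is a ketone carbon bearing O8 and its methyl group.

Counted from the reactant at its lowest located minimum; in this class one molecule passes through the saddle point; all at B3LYP-D3(BJ)/def2-SVP, geometries and harmonic frequencies too, as an ideal gas at 298.15 K and 1 atm. Added here are the changes in zero-point energy and thermal enthalpy and the entropy term, which is minus the temperature times the change in entropy. The barrier goes from 12.5 kcal/mol in electronic energy to 12.9 kcal/mol in free energy: by +0.4 kcal/mol. One molecule keeps its translation and nearly all its rotation: the entropy term alone comes to +1.5 kcal/mol. 213 reactions of the class are counted: their median correction is +0.7 kcal/mol, and four of five run from -0.2 kcal/mol to +1.6 kcal/mol; here it lies inside that range. What to try on a further reaction of the class: add 0.7 kcal/mol, allow a margin of 0.9 kcal/mol; at least four cases in five stayed inside that. This reaction's own sum, 13.2 kcal/mol, misses the computed 12.9 kcal/mol by 0.3 kcal/mol: inside the margin.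

How often such an estimate holds was counted on some computed cases of the class; for further cases it may hold less often.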